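`CO[C@@H]1C[C:5](=[O:6])c2cc(C(N)=O)ncc21.[RuH:3]<-1<-2<-3<-4<-5<-6(<-[cH]7[cH]5[c]1([cH]2[cH]3[c]74C)C(C)C)[N](CC[NH2:4]6)S(=O)(=O)C`

The organic partner is a ketone whose carbonyl carbon C5 is bound to O6, to a ring methylene and to a pyridine ring. C5 belongs to a cyclopentanone ring fused to that pyridine, with a methoxy group on the ring carbon beyond the methylene and a carboxamide on the pyridine carbon next to the ring nitrogen. The ketone reacts with a ruthenium hydride complex: `CO[C@@H]1C[C:5](=[O:6])c2cc(C(N)=O)ncc21.[RuH:3]<-1<-2<-3<-4<-5<-6(<-[cH]7[cH]5[c]1([cH]2[cH]3[c]74C)C(C)C)[N](CC[NH2:4]6)S(=O)(=O)C>>CO[C@@H]1C[C@@H:5]([OH:6])c2cc(C(N)=O)ncc21.[Ru:3]<-1<-2<-3<-4<-56(<-[c]7(C(C)C)[cH]1[cH]5[c]4([cH]3[cH]27)C)[NH:4]CC[N]6S(=O)(=O)C`. The drawing shows a transfer of two hydrogens, one from ruthenium and one from nitrogen, to a carbonyl group. In the drawing C5-H3 and O6-H4 form while Ru3-H3 and N4-H4 break. The neural network potential OrbMol v2 provided both geometries and energies. The ligands on Ru3 at the start include cymene and a mesylated ethylenediamine. The cymene ring holds Ru3 side-on through its ring carbons, while the diamine chelates Ru3 through N4 and through its sulfonamide nitrogen, which bears the mesyl group. H3 sits on Ru3, and H4 sits on N4 beside a further hydrogen. The ketone ends as a secondary alcohol, with C5 as a stereocentre, and the metal partner ends as an amido complex.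

The drawing leaves several matters open. Do the partners stay together or part? The two drawn molecules make up a single complex at the start and at the end. How do the rings of the partners lie towards each other? In the arrangement computed, the aromatic ring on C5 faces the ring ligand of Ru3. Bond lengths at the start and the end are left out, as too few were checked. Do the hydrogens travel as a pair, or in turn? The hydride still bridges metal and carbon at the transition state, nearer to carbon, while the proton is on the move. Ru3-H3 is 1.94 Å at the top of the barrier, and C5-H3 reads 1.23 Å at the top of the barrier. N4-H4 reads 1.16 Å at the top of the barrier, and at the top of the barrier O6-H4 measures 1.34 Å. At the top of the barrier O6-C5 comes to 1.32 Å, and Ru3-N4 stands at 2.09 Å at the top of the barrier. At the top of the barrier the angle Ru3-H3-C5 comes to 147°, and at the top of the barrier the angle N4-H4-O6 comes to 162°. Does the path hold an intermediate? A stop on the way, at an ion pair in which only the hydride has moved, is not ruled out by this method, and it would mean a second saddle point.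

What does the step cost in energy? OrbMol v2 aims to copy ωB97M-V/def2-TZVPD, and a small network taught at that level on like steps corrected the electronic energies. Zero-point energy is left out of the electronic energies, while a hydrogen moves in this step. The scale is gas-phase electronic energy, from the first minimum. This step carries a barrier of 18.4 kcal/mol. The start is one located arrangement of the partners, in one conformer, which need not be the lowest. Counted from the start, the final form is 7.8 kcal/mol higher. The remaining steps of the cycle were left out.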